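`COC(=O)[C:3]1=[C:7](c2c(F)c(F)c(F)c(F)c2F)[C@H:2]2O[C@@H:1]1[CH:4]=[CH:6]2`

Two bridgehead carbons, C1 and C2, each carrying one hydrogen, anchor the bicyclic skeleton of this case, and a single oxygen atom bridges them. From C1 one path runs to C3, which bears the methyl ester group; from C2 the same path runs through C7, which bears the pentafluorophenyl group, and C3 and C7 are joined by a double bond. The second carbon path between the bridgeheads carries no substituent: C4 stands on C1, C6 stands on C2, and a double bond joins C4 and C6. The six carbons form a six-membered ring, and the oxygen bridge divides it into two five-membered rings. The reaction in question is `COC(=O)[C:3]1=[C:7](c2c(F)c(F)c(F)c(F)c2F)[C@H:2]2O[C@@H:1]1[CH:4]=[CH:6]2>>COC(=O)[C:3]#[C:7]c1c(F)c(F)c(F)c(F)c1F.o1[cH:2][cH:6][cH:4][cH:1]1`.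

Set side by side, the two ends of the reaction show the skeleton coming apart into two molecules. The two substituted alkene carbons leave as an alkyne, and the four remaining ring carbons stay with the oxygen as furan. Two bonds break, C2-C7 and C1-C3, and none forms as drawn. The two breaking bonds sit one at each bridgehead, and they are unlike as drawn: C1-C3 ends at the carbon with the ester group, C2-C7 at the carbon with the pentafluorophenyl group. C3-C7 rises to a triple bond. C2-C6 rises to a double bond, C4-C1 rises to a double bond, and C6-C4 drops to a single bond. The five-membered ring of the oxygen, C1, C4, C6 and C2 stays closed and becomes the furan ring, while the ring of the oxygen, C1, C3, C7 and C2 opens. The step is thus the reverse of a Diels-Alder addition of furan to the alkyne.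

Each number in a solvent rests on single points at the gas-phase geometries, in electronic energy at B3LYP-D3(BJ)/def2-SVP, and is set against the gas phase; the barrier is counted from the minimum at the reactant end of the path; up to 0.5 kcal/mol counts as about the same. For this fragmentation, the calculation finds a barrier of 35.4 kcal/mol in the gas phase. In the conductor-like model acetonitrile lowers the barrier by 0.2 kcal/mol and toluene lowers it by 0.1 kcal/mol: both count as about the same as in the gas phase. The ester group stays on C3 throughout the step, and the pentafluorophenyl group stays on C7. In SMD acetonitrile raises the barrier by 0.4 kcal/mol and toluene raises it by 0.4 kcal/mol: both count as about the same as in the gas phase. The two continuum models part most for acetonitrile: SMD gives a barrier 0.6 kcal/mol higher than the conductor-like model. The oxygen remains bonded to C1 and C2 on both sides of the reaction. By charge is meant the IAO charge. The labelled atoms are the bridgehead carbons C1 and C2, the alkene carbons C3 and C7 that carry the ester and pentafluorophenyl groups, and the unsubstituted alkene carbons C4 and C6; at them C2-C7 and C1-C3 break, while C3-C7, C2-C6, C4-C1 and C6-C4 change their order. The labelled atoms bear about as much charge, whatever its sign, at the transition state as at the reactant end of the path. Take 100 steps computed alike whose labelled atoms bear about as much charge, signs aside, at the transition state: acetonitrile in the conductor-like model lowers the barrier in 46 of them, leaves it about the same in 36 and raises it in 18; this step is among the 36 with about the same barrier; in SMD acetonitrile leaves this step's barrier about the same.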